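How do I read this step from its structures, and what should I carry over to a further step like it?

Start with what stands at the reacting atoms. The reactant `COC(OC)/[C:5]([CH:3]=[CH2:1])=[CH:9]/[C:4](C)=[C:6]=O` has a ketene carbon, C6, which carries the oxygen and is double-bonded to C4, and C4 bears a methyl group. At the other end of the chain, C1 is the methylene terminus of a vinyl group whose C3 stands on C5, and C5 bears a dimethoxymethyl group. The product is `COC(OC)[C:5]1=[CH:3][CH2:1][C:6](=O)[C:4](C)=[CH:9]1`. The step drawn here, read from left to right, is a six-electron ring closure of a dienylketene to a cyclohexa-2,4-dienone.

Between the two ends of the open chain lies C9, which carries one hydrogen and is double-bonded to C5 and single-bonded to C4. The product side shows a ring of six carbon atoms with a ketone group and two carbon-carbon double bonds. C6-C1 forms, and this new bond closes the ring. No bond breaks as drawn. The double bonds change places along the chain: C6-C4, C9-C5 and C3-C1 each drop to a single bond, while C4-C9 and C5-C3 each rise to a double bond. C6 is now the ketone carbon, and C1, with its two hydrogens, is the methylene of the ring.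

The geometries come from B3LYP-D3(BJ)/def2-SVP and stay the same at both levels; the energies are electronic, in the gas phase; a reaction energy is the difference between the reactant and the product, each at its lowest located minimum. The reaction energy of this step is -32.5 kcal/mol at B3LYP-D3(BJ)/def2-SVP, -29.0 kcal/mol at B3LYP-D3(BJ)/def2-TZVP: a shift of +3.5 kcal/mol. In this class, with 127 steps counted, the shift has its median at +3.3 kcal/mol; +2.5 kcal/mol to +4.2 kcal/mol holds eight of ten; among those counted, this step lies inside that span. Given a further step of the class, add 3.3 kcal/mol to the value at B3LYP-D3(BJ)/def2-SVP, and the result estimates its reaction energy at B3LYP-D3(BJ)/def2-TZVP, usually to within 0.9 kcal/mol, that span's farthest reach from its median; such a margin covers the move from one level to the other and says nothing of the error left at the second. Applied to this step, the rule turns -32.5 kcal/mol into -29.2 kcal/mol (plus 3.3 kcal/mol); the calculation at B3LYP-D3(BJ)/def2-TZVP has -29.0 kcal/mol; 0.2 kcal/mol apart, inside the margin.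

How often such an estimate holds was counted on some computed cases of the class; for further cases it may hold less often.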